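`CO[B:2](OC)[CH2:6][C:4]#[C:1]C.[CH2:3]=[O:9]`

The ring of six reacting atoms in which the bonds change runs through C1, C3, O9, B2, C6 and C4, and it is made up from the two molecules on the left of `CO[B:2](OC)[CH2:6][C:4]#[C:1]C.[CH2:3]=[O:9]>>CO[B:2](OC)[O:9][CH2:3][C:1](C)=[C:4]=[CH2:6]`. The step drawn here, read from left to right, is a propargylboration of an aldehyde, in which the far end of the triple bond takes the carbonyl carbon over a ring of six.

On the left, `C[C:1]#[C:4][CH2:6][B:2](OC)OC` is a boronic ester: B2 carries two methoxy groups and is bonded to the methylene carbon C6, which is attached to the alkyne carbon C4. The triple bond C1-C4 ends at C1, the alkyne carbon that bears a methyl group. Its partner `[CH2:3]=[O:9]` is formaldehyde, with C3 as the carbonyl carbon and O9 as the carbonyl oxygen. On the right stands a single molecule, `[CH2:6]=[C:4]=[C:1](C)[CH2:3][O:9][B:2](OC)OC`, a borate ester that carries an allene unit. Two bonds are new on this side. C1-C3 forms between the methyl-bearing alkyne carbon and the carbonyl carbon, and B2-O9 forms between boron and the carbonyl oxygen. C6-B2 breaks, and C6 is the terminal methylene carbon of the allene. Along the carbon chain, C4-C6 rises to a double bond, and C1-C4, triple on the left, is a double bond on the right. In the carbonyl group, O9-C3 drops to a single bond.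

Energies, geometries and harmonic frequencies alike come from B3LYP-D3(BJ)/def2-SVP, gas phase; the two reaction energies told here are taken between the separate, relaxed molecules of the two sides, as the product side's energy less the reactant side's; in this class two molecules become one. The electronic reaction energy of this step, -50.3 kcal/mol, becomes -46.2 kcal/mol with zero-point energy: the correction amounts to +4.1 kcal/mol. Every vibration keeps some energy even at absolute zero, its zero-point energy; where two molecules join, part of their translation and rotation turns into new vibrations, which add to the product side's zero-point energy. Over 22,029 computed steps of every class in which two molecules become one (up to 28 non-hydrogen atoms), the median correction is +4.5 kcal/mol, four in five from +3.4 kcal/mol to +5.6 kcal/mol; so a step of no known class is estimated by its electronic reaction energy plus 4.5 kcal/mol, with 1.1 kcal/mol as the margin. That margin comes from the classes counted, most of them cycloadditions, and holds less often outside them. Narrowed to this class (34 counted steps) the median correction is +3.6 kcal/mol and four in five fall between +3.1 kcal/mol and +4.2 kcal/mol; the step told here stands inside that range. With the class known, add 3.6 kcal/mol to a further step's electronic reaction energy to get the one with zero-point energy, with a margin of 0.6 kcal/mol (how far that range reaches from its median); what the margin covers is the correction's spread, not the error of a reaction energy. On this step the coarser rule gives -45.8 kcal/mol against -46.2 kcal/mol computed: 0.4 kcal/mol apart, inside the coarser rule's margin of 1.1 kcal/mol. The class's rule yields -50.3 kcal/mol plus 3.6 kcal/mol, that is -46.7 kcal/mol, and leaves 0.5 kcal/mol to the computed -46.2 kcal/mol: inside the class's margin of 0.6 kcal/mol; of the two the rule by the count of molecules lands nearer.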